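`CO[C:6]1=[CH:5][C@@H:9](F)[C:1]1=O`

A methoxy group sits on C6, and a fluorine sits on C9. C1 carries the carbonyl oxygen and is joined to both C6 and C9. C5 bears one hydrogen and is doubly bonded to C6. C9 also carries one hydrogen, and it is the only saturated ring carbon. The ring of the reactant has four atoms, all of them carbon. The step as drawn is `CO[C:6]1=[CH:5][C@@H:9](F)[C:1]1=O>>CO[C:6](/[CH:5]=[CH:9]/F)=[C:1]=O`.

As drawn, from left to right, this step is an electrocyclic ring opening of a cyclobutenone to a vinylketene.

Which bonds change between the two drawings? C1-C9 breaks. C1-C6 rises to a double bond, C5-C9 rises to a double bond, and C6-C5 drops to a single bond. The methoxy group stays on C6, and the fluorine stays on C9.

What kind of path should this be? The forecaster reasoned that the reorganisation would be one pericyclic, concerted event. It expected a single transition state with C1-C9 partly broken and the ring termini turning in a conrotatory sense. It concluded that no intermediate could form, so the path should run in one stage.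

How far along should the transition state lie? The forecaster expected the opening of the ring to supply the main driving force, but it reasoned that a ketene would give back part of that gain. The two ends should then lie close in energy. A concerted opening between such ends should have its transition state midway, with C1-C9 stretched and still partly bonded. The forecaster concluded that the transition state would be central.

How high should the climb be? The forecaster assumed the parent cyclobutenone as the reference for the height. It reasoned that the fluorine on C9 would rotate outward and would donate into the breaking bond, which would bring the barrier below that reference. The methoxy group on C6 was thought to stabilize the closed and open forms alike, so its net effect should be small.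

Now to the calculation. For the energies that come next, barriers are counted from the minimum at the reactant end of the path; unless something else is named they are given in electronic energy, in the gas phase, at B3LYP-D3(BJ)/def2-SVP. For the bonds, the charges are IAO charges and the bond orders are of Wiberg's kind, in the IAO basis.

Where do the atoms stand near the start? The bond to look at is the one that breaks. At 1% of the stretch of the path in which the bonds change the electronic energy at B3LYP-D3(BJ)/def2-SVP in the gas phase is 6.8 kcal/mol above the minimum at the reactant end of the path, with C1-C9 at 1.64 Å (bond order 0.85).

How high is the top of the path? The climb comes out as a barrier of 27.8 kcal/mol in electronic energy above the minimum at the reactant end of the path at B3LYP-D3(BJ)/def2-SVP in the gas phase. Beside it stands a barrier of 32.3 kcal/mol in electronic energy above the minimum at the reactant end of the path at ωB97M-V/def2-TZVP//B3LYP-D3(BJ)/def2-SVP in the gas phase. The blind forecast of 23.0 kcal/mol for the barrier in electronic energy above the minimum at the reactant end of the path at B3LYP-D3(BJ)/def2-SVP in the gas phase was 4.8 kcal/mol too low.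

Where does that top lie among the bond changes? The transition state comes at 63% of the stretch of the path in which the bonds change. For the breaking bond, C1-C9 reaches half of its change at 56% of that stretch. The blind forecast that the transition state would be central does not hold: judged by how far the bond changes have come, the transition state is late.

And the shape of the path? The forecast that the path would run in one stage holds: along the path the bonds change in one stage.

What remains of the breaking bond at the far end of that stretch? At 99% of the stretch of the path in which the bonds change the electronic energy at B3LYP-D3(BJ)/def2-SVP in the gas phase is 19.9 kcal/mol above the minimum at the reactant end of the path, with C1-C9 at 2.57 Å (bond order 0.10).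

The point at 99% of that stretch is not the path's end: its energy stands 7.1 kcal/mol above the minimum at the product end of the path. The step comes with a 12.8 kcal/mol reaction energy in electronic energy between the minima at the two ends of the path at B3LYP-D3(BJ)/def2-SVP in the gas phase. At this level the step is more uphill than the forecaster expected when it put the two ends close in energy.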